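`FC(F)(F)/[C:5]([CH:10]=[CH2:8])=[CH:9]/[CH:4]=[CH:11]\[CH3:3]>>FC(F)(F)[C:5](=[CH:10]/[CH3:8])/[CH:9]=[CH:4]\[CH:11]=[CH2:3]`

`CC(C)(C)O/[C:5]([CH:10]=[CH2:8])=[CH:9]/[CH:4]=[CH:11]\[CH3:3]>>CC(C)(C)O[C:5](=[CH:10]/[CH3:8])/[CH:9]=[CH:4]\[CH:11]=[CH2:3]`

Read from left to right, both reactions drawn here are of one class: each is a [1,7]-sigmatropic hydrogen shift.

Same in both: the trifluoromethyl member and the tert-butoxy member each start from an open chain of seven carbons, read along the backbone as C8, C10, C5, C9, C4, C11, C3. Each reactant is a triene. C8 is a methylene end, C3 is a methyl end, and the double bonds as drawn are C10-C8, C9-C5 and C11-C4. H3 is one of the hydrogens on C3, and it ends up on the opposite end of the chain: H3-C3 breaks and H3-C8 forms. Along the backbone, the drawing swaps double and single: C10-C8 drops to a single bond, C5-C10 rises to a double bond, C9-C5 drops to a single bond, C4-C9 rises to a double bond, C11-C4 drops to a single bond and C3-C11 rises to a double bond.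

The one change is the group on C5: a trifluoromethyl group, attached through its carbon, in the trifluoromethyl member; a tert-butoxy group, attached through its oxygen, in the tert-butoxy member. C5 is an interior carbon, with no bond to H3 on either side of the reaction. It stands two bonds from C8 and four from C3. Each product is an isomer of its reactant, again a triene on the same seven carbons, now with a methyl end at C8, a methylene end at C3 and the group still on C5.

Gaps of 1.0 kcal/mol or less are left uncalled; the barriers are given at B3LYP-D3(BJ)/def2-SVP, in the gas phase, all of them; one set of geometries, from B3LYP-D3(BJ)/def2-SVP, serves both kinds of energy, and the harmonic frequencies come from there too; the zero of both barriers is the reactant at its lowest located minimum; 298.15 K and 1 atm, ideal gas, are the conditions of the free energies.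

The trifluoromethyl member comes to a barrier of 22.2 kcal/mol in electronic energy, the tert-butoxy member to one of 22.9 kcal/mol: 0.7 kcal/mol apart, and so too close to call.

In free energy one finds a barrier of 20.8 kcal/mol for the trifluoromethyl member and of 22.2 kcal/mol for the tert-butoxy member; the gap is 1.4 kcal/mol, and the lower barrier is the trifluoromethyl member's.

From electronic energy to free energy the trifluoromethyl member's barrier moves by -1.4 kcal/mol and the tert-butoxy member's by -0.7 kcal/mol: the gap (the tert-butoxy member's barrier less the trifluoromethyl member's) goes from +0.7 kcal/mol to +1.4 kcal/mol and so moves by 0.7 kcal/mol.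

Among 164 counted pairs that 66 reactions of the class form, by size, the median move is 0.7 kcal/mol for a barrier and 0.3 kcal/mol for a gap, and eight gaps of ten move by 0.7 kcal/mol or less; where the gap is called in electronic energy, in 102 pairs, the order holds in free energy in 79, turns in none and is too close to call in 23; this pair is one of those counted.

Where a further pair of the class comes in, take the gap in electronic energy as the estimate of the gap in free energy, usually to within 0.7 kcal/mol; the barriers themselves move at least twice as far: 0.7 kcal/mol in the median against 0.3 kcal/mol; these numbers leave aside how near the harmonic treatment comes to the truth.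

This pair's own move of the gap, 0.7 kcal/mol, lies within the 0.7 kcal/mol that covers eight cases of ten; too close to call in electronic energy, the pair's order is called in free energy: the trifluoromethyl member has the lower barrier.

How often such an estimate holds was counted on some computed cases of the class; for further cases it may hold less often.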